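We copy onto the board what the forecaster saw first: `O=[N+]([O-])c1ccc([C:2](=[O:9])[SiH3:6])cc1>>O=[N+]([O-])c1ccc([C:2][O:9][SiH3:6])cc1`. The step drawn here, read from left to right, is a 1,2-shift of silicon from carbon to oxygen in an acylsilane. Let us read the drawing slowly. On the left, C2 carries the ring, a double bond to O9, and Si6. On the right, Si6 sits on O9, and C2 has only the ring and O9 as neighbours. Si6 keeps its three hydrogens on both sides, and the nitro group stands para to C2, its own bonds the same in both drawings. So the Si6-O9 bond forms, the Si6-C2 bond breaks, and C2-O9 drops to a single bond.

The forecaster pictured silicon bridging C2 and O9 on its way across. It reasoned that the strong bond from silicon to oxygen would drive the shift. It also reasoned that a divalent carbon at C2 would cost a great deal, so the step should be clearly uphill overall. The forecaster concluded that such a step should have a late transition state that looks like the product. Silicon should already stand close to oxygen there, with the new bond only modestly longer than in the product. The Si6-C2 bond should be substantially stretched, and silicon should still be bridging. The barrier should be the sort that a unimolecular shift needs when it must break a silicon-carbon bond and make that divalent carbon. The forecaster committed itself to one figure for the barrier and one for each distance.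

Now we turn to the calculation. Before any energy goes on the board, we settle the convention: energies are given in free energy (low modes after Grimme, 1 atm) at M06-2X/def2-TZVP//B3LYP-D3(BJ)/def2-SVP in the gas phase, unless something else is named, and a barrier is counted from the reactant at its lowest located minimum. We begin with the two ends of the path, and between them the calculation has a reaction energy in free energy (low modes after Grimme, 1 atm) between the separate, relaxed molecules of the two sides at M06-2X/def2-TZVP//B3LYP-D3(BJ)/def2-SVP in the gas phase that comes to 25.1 kcal/mol. Then we ask how high the climb is, and the answer is a 29.5 kcal/mol barrier in free energy (low modes after Grimme, 1 atm) above the reactant at its lowest located minimum at M06-2X/def2-TZVP//B3LYP-D3(BJ)/def2-SVP in the gas phase. The blind forecast of 29.0 kcal/mol for the barrier in free energy (low modes after Grimme, 1 atm) above the reactant at its lowest located minimum at M06-2X/def2-TZVP//B3LYP-D3(BJ)/def2-SVP in the gas phase was 0.5 kcal/mol too low, which counts as a hit. The path runs in one stage.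

Next we look at the geometry around silicon. On the carbon side, the optimised structures have an Si6-C2 distance of 1.95 Å at the reactant end of the path and an Si6-C2 distance of 2.05 Å at the transition state. The forecast of 2.20 Å for Si6-C2 was 0.15 Å too long, which counts as a hit. On the oxygen side, we write down an Si6-O9 distance of 1.73 Å at the product end of the path and an Si6-O9 distance of 1.83 Å at the transition state. The forecast of 1.92 Å for Si6-O9 was 0.09 Å too long, which counts as a hit.

We need one definition for the electrons: by bond order is meant the Wiberg bond order in the IAO basis, by charge the IAO charge, at B3LYP-D3(BJ)/def2-SVP. Silicon goes from a charge of 0.54 e on Si6 at the reactant end of the path to a charge of 0.81 e on Si6 at the transition state. Oxygen goes from a charge of -0.37 e on O9 at the reactant end of the path to a charge of -0.46 e on O9 at the transition state. For the carbon we have a charge of 0.13 e on C2 at the reactant end of the path and a charge of 0.03 e on C2 at the transition state.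

Let us stay at the saddle point and write the bonds beside one another: we find a bond order of 0.44 for Si6-O9, a bond order of 0.48 for Si6-C2 and a bond order of 1.55 for C2-O9. Si6-O9 stands at 62% of its change in bond order, and Si6-C2 stands at 50% of its change in bond order. On average the two forming and breaking bonds stand at 56% of their change in bond order, with a synchronicity of 0.89 at the transition state. On where the saddle point lies along the path, the blind forecast that the transition state would be late does not hold: the transition state is central.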